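In `[CH:3]#[N+:9][CH2-:8].C[C:6](C)=[CH:5]C1OCCO1>>C[C:6]1(C)[CH:3]=[N:9][CH2:8][C@@H:5]1C1OCCO1`, C6 of the alkene carries two methyl groups, while C5 carries one hydrogen and a five-membered ring holding two oxygen atoms. In the other partner, C3 bears one hydrogen, N9 is positively charged and C8 is a negatively charged methylene end. The bonds C3-C6 and C8-C5 form, and C6-C5 drops to a single bond. The product as drawn is a five-membered ring with a carbon-nitrogen double bond.

The step drawn here, read from left to right, is a 1,3-dipolar cycloaddition of a nitrile ylide to an alkene.

The forecaster pictured this dipole as a reactive partner with a high-lying filled orbital. It expected the methyl groups and, mistakenly, the oxygen-bearing ring (an acetal, which in fact withdraws inductively) to push electron density into the double bond, which should weaken the main orbital interaction. It expected the approach of C3 to C6 to add a further cost. The forecaster reasoned that both effects would push the barrier up, but that the reactivity of the ylide would keep it in bounds. The forecaster reasoned that one pi bond and a weak dipole would give way to two strong sigma bonds and a carbon-nitrogen double bond. It thought that this exchange would release energy, and it judged that the two methyl groups would leave that gain intact.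

The setting, unless another is named: electronic energy, ωB97M-V/def2-TZVP//B3LYP-D3(BJ)/def2-SVP, the gas phase, with a barrier measured from the separated molecules. The calculation arrives at a barrier that comes to 7.8 kcal/mol in electronic energy above the separated molecules at ωB97M-V/def2-TZVP//B3LYP-D3(BJ)/def2-SVP in the gas phase. The blind forecast of 10.0 kcal/mol for the barrier in electronic energy above the separated molecules at ωB97M-V/def2-TZVP//B3LYP-D3(BJ)/def2-SVP in the gas phase came out 2.2 kcal/mol too high.

Zero-point energy is the vibrational energy that a molecule keeps in its lowest vibrational state. With that term included, the calculation yields a barrier that comes to 9.2 kcal/mol in electronic energy with zero-point energy above the separated molecules at ωB97M-V/def2-TZVP//B3LYP-D3(BJ)/def2-SVP in the gas phase. Enthalpy comes next, with a barrier that comes to 8.5 kcal/mol in enthalpy above the separated molecules at ωB97M-V/def2-TZVP//B3LYP-D3(BJ)/def2-SVP in the gas phase. Free energy in its harmonic form gives a barrier that comes to 21.8 kcal/mol in free energy (harmonic, 1 atm) above the separated molecules at ωB97M-V/def2-TZVP//B3LYP-D3(BJ)/def2-SVP in the gas phase. Treating the low modes after Grimme yields a barrier that comes to 21.8 kcal/mol in free energy (low modes after Grimme, 1 atm) above the separated molecules at ωB97M-V/def2-TZVP//B3LYP-D3(BJ)/def2-SVP in the gas phase. A change of standard state leads to a barrier that comes to 19.9 kcal/mol in free energy (harmonic, 1 M) above the separated molecules at ωB97M-V/def2-TZVP//B3LYP-D3(BJ)/def2-SVP in the gas phase. With both choices made, the step has a barrier that comes to 19.9 kcal/mol in free energy (low modes after Grimme, 1 M) above the separated molecules at ωB97M-V/def2-TZVP//B3LYP-D3(BJ)/def2-SVP in the gas phase.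

The level of theory is the next thing to vary. Keeping the structures of the saddle point and of the minima on both sides as B3LYP-D3(BJ)/def2-SVP gave them, the barrier in electronic energy above the separated molecules in the gas phase is 4.7 kcal/mol at B3LYP-D3(BJ)/def2-SVP, 4.7 kcal/mol at M06-2X/6-31G(d), 6.3 kcal/mol at PBE0-D3(BJ)/def2-TZVP, 9.9 kcal/mol at ωB97X-D/def2-TZVP and 7.8 kcal/mol at ωB97M-V/def2-TZVP. Set against the level of the geometries, going from B3LYP-D3(BJ)/def2-SVP to M06-2X/6-31G(d)//B3LYP-D3(BJ)/def2-SVP, in electronic energy in the gas phase, moves the barrier, counted from the separated molecules, by 0.0 kcal/mol: the two values count as about the same. In the second comparison, going from B3LYP-D3(BJ)/def2-SVP to PBE0-D3(BJ)/def2-TZVP//B3LYP-D3(BJ)/def2-SVP, in electronic energy in the gas phase, raises the barrier, counted from the separated molecules, by 1.6 kcal/mol. In the third, going from B3LYP-D3(BJ)/def2-SVP to ωB97X-D/def2-TZVP//B3LYP-D3(BJ)/def2-SVP, in electronic energy in the gas phase, raises the barrier, counted from the separated molecules, by 5.2 kcal/mol.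

Solvent enters last. At B3LYP-D3(BJ)/def2-SVP, in electronic energy, a conductor-like polarizable continuum model of toluene in place of the gas phase raises the barrier, counted from the separated molecules, by 1.8 kcal/mol, and at B3LYP-D3(BJ)/def2-SVP, in electronic energy, the SMD (solvation model based on density) continuum model of toluene in place of the gas phase raises the barrier, counted from the separated molecules, by 1.7 kcal/mol. At B3LYP-D3(BJ)/def2-SVP, in electronic energy, a conductor-like polarizable continuum model of acetonitrile in place of the gas phase raises the barrier, counted from the separated molecules, by 3.2 kcal/mol, and at B3LYP-D3(BJ)/def2-SVP, in electronic energy, the SMD (solvation model based on density) continuum model of acetonitrile in place of the gas phase raises the barrier, counted from the separated molecules, by 3.1 kcal/mol.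

The path ends with a reaction energy of -71.8 kcal/mol in electronic energy between the minima at the two ends of the path at ωB97M-V/def2-TZVP//B3LYP-D3(BJ)/def2-SVP in the gas phase. The same two minima give a reaction energy of -64.0 kcal/mol in electronic energy between the minima at the two ends of the path at B3LYP-D3(BJ)/def2-SVP in the gas phase. The separate molecules give a reaction energy of -77.5 kcal/mol in electronic energy between the separate, relaxed molecules of the two sides at ωB97M-V/def2-TZVP//B3LYP-D3(BJ)/def2-SVP in the gas phase. The blind forecast of -60.0 kcal/mol for the reaction energy in electronic energy between the separate, relaxed molecules of the two sides at ωB97M-V/def2-TZVP//B3LYP-D3(BJ)/def2-SVP in the gas phase came out 17.5 kcal/mol too high.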